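`C[CH2:5][OH:8].C[C:9](c1cccc(OC(F)(F)F)c1)=[O:4]`

Notes on this step, structures first. C5 carries a methyl group, the oxygen O8 with its hydrogen H8, and the hydrogen H5. C9 carries a methyl group, the double-bonded oxygen O4 and a benzene ring, and that ring has a trifluoromethoxy group meta to C9.

Drawn whole: `C[CH2:5][OH:8].C[C:9](c1cccc(OC(F)(F)F)c1)=[O:4]>>C[CH:5]=[O:8].C[C@H:9](c1cccc(OC(F)(F)F)c1)[OH:4]`.

The step drawn here, read from left to right, is an uncatalysed transfer of two hydrogens from an alcohol to a carbonyl group.

Reading the two sides against each other, H5-C5 breaks and H5-C9 forms, while O8-H8 breaks and H8-O4 forms. C5-O8 rises to a double bond and C9-O4 drops to a single bond.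

How hard should this be from the drawing alone? The forecaster pictured both hydrogens in flight at once. The forecaster reasoned that H5 would move in a hydride-like way onto a carbon of weak electrophilic character. It argued that the proton shift paired with this motion would be only weakly assisted. It expected a tight transition state with considerable charge separation. The forecaster thought the trifluoromethoxy group might make C9 a somewhat better acceptor for H5. It concluded that the weak electrophile should still push the barrier toward the upper end for transfers of this kind.

For the overall energy, the forecaster reasoned that the two carbonyl partners were of similar type, so the change should be small. The forecaster judged that the ring and the methyl group on C9 would stabilise the ketone, and that the product alcohol should gain little. It expected the step to be mildly uphill.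

Bookkeeping for everything below: unless something else is named, an energy here is an electronic energy at ωB97M-V/def2-TZVP on geometries from B3LYP-D3(BJ)/def2-SVP in the gas phase and a barrier is counted from the complex of the two partners.

The calculation arrives at a barrier that comes to 37.0 kcal/mol in electronic energy above the complex of the two partners at ωB97M-V/def2-TZVP//B3LYP-D3(BJ)/def2-SVP in the gas phase. On the height of that climb, the blind forecast of 47.0 kcal/mol for the barrier in electronic energy above the complex of the two partners at ωB97M-V/def2-TZVP//B3LYP-D3(BJ)/def2-SVP in the gas phase proved 10.0 kcal/mol too high.

Next along the ladder is zero-point energy, with a barrier that comes to 32.8 kcal/mol in electronic energy with zero-point energy above the complex of the two partners at ωB97M-V/def2-TZVP//B3LYP-D3(BJ)/def2-SVP in the gas phase. Enthalpy comes after it, with a barrier that comes to 31.6 kcal/mol in enthalpy above the complex of the two partners at ωB97M-V/def2-TZVP//B3LYP-D3(BJ)/def2-SVP in the gas phase. Free energy then brings a barrier that comes to 36.8 kcal/mol in free energy (harmonic, 1 atm) above the complex of the two partners at ωB97M-V/def2-TZVP//B3LYP-D3(BJ)/def2-SVP in the gas phase. The low-mode treatment gives a barrier that comes to 35.2 kcal/mol in free energy (low modes after Grimme, 1 atm) above the complex of the two partners at ωB97M-V/def2-TZVP//B3LYP-D3(BJ)/def2-SVP in the gas phase.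

The standard state of a free energy for dissolved species is the reference concentration at which every species is taken to stand.

On that footing the harmonic treatment gives a barrier that comes to 36.8 kcal/mol in free energy (harmonic, 1 M) above the complex of the two partners at ωB97M-V/def2-TZVP//B3LYP-D3(BJ)/def2-SVP in the gas phase. Its low-mode counterpart is a barrier that comes to 35.2 kcal/mol in free energy (low modes after Grimme, 1 M) above the complex of the two partners at ωB97M-V/def2-TZVP//B3LYP-D3(BJ)/def2-SVP in the gas phase.

Now where the step leads. The geometry method gives a reaction energy that comes to 0.2 kcal/mol in electronic energy between the minima at the two ends of the path at B3LYP-D3(BJ)/def2-SVP in the gas phase. The step ends with a reaction energy that comes to 0.0 kcal/mol in electronic energy between the minima at the two ends of the path at ωB97M-V/def2-TZVP//B3LYP-D3(BJ)/def2-SVP in the gas phase. The blind forecast of 3.0 kcal/mol for the reaction energy in electronic energy between the minima at the two ends of the path at ωB97M-V/def2-TZVP//B3LYP-D3(BJ)/def2-SVP in the gas phase proved 3.0 kcal/mol too high.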